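`CC(=O)[N-:3]/[N+:8](C)=[N:6]/C.COC(=O)C[C:4]#[CH:7]>>COC(=O)C[C:4]1=[CH:7][N:3](C(C)=O)[N:8](C)[N:6]1C`

`C/[N:6]=[N+:8](\C)[N-:3]C(=O)C(F)(F)F.COC(=O)C[C:4]#[CH:7]>>COC(=O)C[C:4]1=[CH:7][N:3](C(=O)C(F)(F)F)[N:8](C)[N:6]1C`

Each of the two reactions drawn here, read from left to right, is a 1,3-dipolar cycloaddition of an azimine to an alkyne.

The single change between the two structures lies on N3: the acetyl member carries an acetyl group there and the trifluoroacetyl member a trifluoroacetyl group, in which three fluorine atoms take the place of the three hydrogen atoms of the acetyl methyl group. The rest of the drawing is common to both members. The azimine is a chain of three nitrogen atoms, N3, N8 and N6. N8 stands in the middle and bears a methyl group and a formal positive charge; N6 bears a methyl group and is joined to N8 by a double bond; N3 bears the formal negative charge. In the alkyne, C7 is the terminal carbon and carries hydrogen, while C4 carries a methylene group attached to a methyl ester. In both members, N6-C4 forms and N3-C7 forms. N6-N8 drops to a single bond, and C4-C7, drawn triple in the alkyne, is drawn double in the product. The changed group stands directly on N3, an atom that takes a new bond; its carbonyl carbon is bonded to N3, and the methyl or trifluoromethyl group sits one atom further off. Each product is neutral as drawn and holds a five-membered ring of three nitrogen atoms and two carbon atoms. Around that ring run N3, N8, N6, C4 and C7, with the acyl group on N3 and the ester-bearing methylene group on C4.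

Two barriers that lie 1.0 kcal/mol or less apart count as too close to call; each structure is the one optimised in the gas phase, and the solvent model is laid on it by a single point; electronic energy and the level B3LYP-D3(BJ)/def2-SVP hold for every barrier here; either member's barrier starts from the separated molecules. For the acetyl member the barrier in the gas phase is 4.9 kcal/mol, for the trifluoroacetyl member it is 3.4 kcal/mol; the trifluoroacetyl member's is the lower by 1.5 kcal/mol. In a conductor-like polarizable continuum model of toluene one finds a barrier of 8.0 kcal/mol for the acetyl member and of 8.2 kcal/mol for the trifluoroacetyl member: the two lie 0.2 kcal/mol apart, too close to call. The acetyl member's barrier moves by +3.1 kcal/mol from the gas phase to the conductor-like model of toluene, the trifluoroacetyl member's by +4.8 kcal/mol; the gap, the trifluoroacetyl member's barrier less the acetyl member's, goes from -1.5 kcal/mol to +0.2 kcal/mol: a move of 1.7 kcal/mol. For the 532 pairs counted in this class, which 359 reactions make up, the same change of medium moves a barrier by 2.0 kcal/mol in the median and a pair's gap by 0.6 kcal/mol, sizes without sign; eight of ten gaps move by 1.2 kcal/mol or less; 355 of the pairs have a gap that is called in the gas phase: in the conductor-like model of toluene the order is kept in 325 of these, turned round in 2 and too close to call in 28; this pair is among those counted. Turning to a further pair of the class, the gap in the conductor-like model of toluene is estimated as the gap in the gas phase, plus or minus 1.2 kcal/mol in eight cases of ten; against a gap's 0.6 kcal/mol, a barrier's own median move is 2.0 kcal/mol: twice as much or more; how true the continuum model is lies outside these numbers. This pair's gap moves by 1.7 kcal/mol, beyond the 1.2 kcal/mol that eight of ten keep; the order of the two is called in the gas phase and too close to call in the conductor-like model of toluene.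

How often such an estimate holds was counted on some computed cases of the class; for further cases it may hold less often.

With the geometries unchanged, a better level, ωB97M-V/def2-TZVP, gives gas-phase barriers of 12.4 kcal/mol for the acetyl member and 11.2 kcal/mol for the trifluoroacetyl member.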